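`C[C:5]([CH3:3])=[CH:8][N-:9][N+:1]#[C:4]c1ccco1`

In this molecule a furan ring, joined through its carbon next to oxygen, sits on the nitrile carbon C4, and two methyl groups sit on the vinyl carbon C5, one of them being the C3 methyl group that carries H3: `C[C:5]([CH3:3])=[CH:8][N-:9][N+:1]#[C:4]c1ccco1>>C[C:5](=[CH2:3])/[CH:8]=[N:9]\[N:1]=[CH:4]\c1ccco1`. The step drawn here, read from left to right, is a [1,6] shift of hydrogen from a methyl group, cis to the dipole on the far carbon of the vinyl group, to the nitrile carbon of an N-vinyl nitrile imine, giving an azine. This shift is one of two rival steps of this nitrile imine, and this calculation does not show it to beat the other, ring closure to a 4H-pyrazole. The reactant is an open chain of six heavy atoms running C3, C5, C8, N9, N1, C4. C5 is double-bonded to C8, and C8 bears one hydrogen and is singly bonded to N9. N9 carries the formal negative charge and N1 the formal positive charge, and N1 is triply bonded to C4, which bears no hydrogen in the reactant. The C3-H3 bond breaks and the H3-C4 bond forms, so H3 passes from one end of the chain to the other. C3-C5 rises to a double bond, C5-C8 drops to a single bond and C8-N9 rises to a double bond. N1-C4, drawn triple in the reactant, is drawn double in the product. The product carries no formal charge: C3 is a methylene end on C5, and C4 bears the former H3 beside the furan ring. Electronic energies in the gas phase, barriers from the reactant at its lowest located minimum; both levels on geometries from B3LYP-D3(BJ)/def2-SVP. 25.6 kcal/mol at B3LYP-D3(BJ)/def2-SVP, 27.3 kcal/mol at ωB97M-V/def2-TZVP: this step's barrier moves by +1.7 kcal/mol between the two. The median move among 99 steps of its class computed alike is +1.3 kcal/mol; the middle eight tenths reach from -0.2 kcal/mol to +2.3 kcal/mol: this step lies inside that span. The steps scatter around the class's median move, +1.3 kcal/mol, by more than its size, so mind the allowance first; the ωB97M-V/def2-TZVP barrier of a next step computed alike is estimated from its B3LYP-D3(BJ)/def2-SVP barrier by adding the class's median, and 1.5 kcal/mol is the allowance: of the steps counted, eight of ten or more bear that out. Taken as it is, this step's barrier at B3LYP-D3(BJ)/def2-SVP misses the one at ωB97M-V/def2-TZVP by 1.7 kcal/mol; with the median added it reads 26.9 kcal/mol and misses by 0.4 kcal/mol: within the allowance. This step is one of the 99 steps counted.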